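Which bonds change in the step `c1ccc2c(C[C@@H](C(=O)O)N(C(N(CC)C[CH:4]CCc3ccccc3)=O)C2)c1.[CH:2](C(=O)OC)=[CH2:3]>>c1cccc2c1CN([C@H](C(=O)O)C2)C(N(C[C@H:4]([CH2:3][CH:2]C(=O)OC)CCc1ccccc1)CC)=O`, what does its transition state look like, and how high is its barrier?

The radical centre C4 of the substrate carries one hydrogen, a methylene group linked to the ethyl-bearing nitrogen, and a two-carbon chain that ends in a phenyl ring. In the methyl acrylate, C3 is the unsubstituted methylene end of the alkene, and C2 carries one hydrogen and the methyl ester group. The carboxylic acid group and the fused ring system of the substrate lie several bonds from C4, and none of their bonds is drawn as changing. The change drawn is an attack of a carbon radical on an alkene with an acceptor group. One bond forms, C4-C3, and C3-C2 falls to a single bond. In the product, C4 is drawn as a stereocentre and C2 bears the unpaired electron, next to the ester group.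

How long is the new bond at the saddle point, and what has become of the alkene bond there? The calculation shows C4-C3 measuring 2.31 Å at the transition state, beside a C3-C2 length of 1.35 Å in the transition state. The alkene bond has two pictures to set beside this one: a C3-C2 distance of 1.32 Å in the path's first minimum and a C3-C2 distance of 1.48 Å in the path's last minimum. The new bond itself comes to a C4-C3 distance of 1.54 Å at the product end.

What remains is the energy: what is the barrier, and where does the step finish? For the energies, the zero is the two partners' complex, in gas-phase electronic energy. The origin of both energies and geometries is OrbMol v2, a neural network potential. The calculation finds a barrier that comes to 7.3 kcal/mol. For the step as a whole, the computed energies show a reaction energy of -24.0 kcal/mol from one end of the path to the other. One conformer and arrangement of the partners was followed, and a lower one is not ruled out. The potential was built to copy ωB97M-V/def2-TZVPD.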